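Student: How does this reaction run, from the two starting molecules to the ring?

Tutor: Let us begin at the reactant end, where every bond stands as drawn. Here is the whole step, with labels on the reacting atoms: `Br[C:9]#[N+:5][O-:8].C[C:4](C)=[CH:7]c1ccccc1Cl>>C[C:4]1(C)[C:9](Br)=[N:5][O:8][C@@H:7]1c1ccccc1Cl`. Take the left side atom by atom. One molecule is a chain of four heavy atoms: a bromine on C9, C9 joined to N5 by a triple bond, and N5 joined to O8. N5 carries a formal positive charge and O8 a formal negative charge. The other molecule has a double bond between C4 and C7. C4 bears two methyl groups. C7 bears one hydrogen and a chlorophenyl ring, with the chlorine on the ring carbon next to the one attached to C7. Nothing on the left links C9 to C4, or O8 to C7.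

The step drawn here, read from left to right, is a 1,3-dipolar cycloaddition of a nitrile oxide to an alkene.

Now read the right side. C9 is bonded to C4 and O8 is bonded to C7, so the atoms C4, C9, N5, O8 and C7 make a five-membered ring. Two bonds form, C9-C4 and O8-C7. C4-C7 drops to a single bond. C9-N5 is drawn triple on the left and double on the right. The bromine stays on C9, the chlorophenyl ring stays on C7, and the two methyl groups stay on C4.

To follow the path, we need two conventions. Bond orders are Wiberg bond orders in the IAO basis and charges are IAO charges. The setting, unless another is named: electronic energy, B3LYP-D3(BJ)/def2-SVP, the gas phase, with a barrier measured from the complex of the two partners. The path runs in one stage.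

Where does the transition state lie? 25% of the stretch of the path in which the bonds change lies before the transition state. And how far along is it, judged by the forming bonds themselves? The two forming bonds have made 23% of their change in bond order at the transition state, on average: by that measure (under 40% early, over 60% late) it is early; where it lies on the way, in per cent of the stretch, is another measure. How high does the transition state stand? The calculation gives a 13.0 kcal/mol barrier above the complex of the two partners, in electronic energy at B3LYP-D3(BJ)/def2-SVP in the gas phase. Beside it stands a 16.9 kcal/mol barrier above the complex of the two partners, in electronic energy at ωB97M-V/def2-TZVP//B3LYP-D3(BJ)/def2-SVP in the gas phase.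

Next look at C9-C4 and O8-C7. 51% of the way along the stretch of the path in which the bonds change, the electronic energy at B3LYP-D3(BJ)/def2-SVP in the gas phase lies 4.1 kcal/mol above the complex of the two partners; C9-C4 measures 1.92 Å (bond order 0.65), O8-C7 measures 2.21 Å (0.43).

Stay with the same two bonds, C9-C4 and O8-C7. 97% of the way along that stretch, the energy lies at -31.7 kcal/mol; C9-C4 measures 1.56 Å (bond order 0.95), O8-C7 measures 1.63 Å (0.82).

The path goes on beyond the point at 97% of that stretch: the energy there is still 13.1 kcal/mol above the minimum at the product end of the path. The step comes out with a -44.8 kcal/mol reaction energy between the minima at the two ends of the path, in electronic energy at B3LYP-D3(BJ)/def2-SVP in the gas phase. With the geometries unchanged, a better level, ωB97M-V/def2-TZVP, gives this step a reaction energy of -54.3 kcal/mol.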